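Two reactants to keep in view: `[N:1]#[C:4][O:2][CH2:8]/[CH:7]=[CH:6]\C=O` and `CC(C)O/[CH:6]=[CH:7]\[CH2:8][O:2][C:4]#[N:1]`. In both, O2 carries the cyano group (C4, N1) on one side and the methylene carbon C8 on the other, and C8 is joined to C7, which is double-bonded to C6. The group on C6 is the one thing that varies: formyl in one member, isopropoxy in the other. Labelled, the formyl member runs `O=C/[CH:6]=[CH:7]\[CH2:8][O:2][C:4]#[N:1]>>O=C[C@H:6]([N:1]=[C:4]=[O:2])[CH:7]=[CH2:8]`. N1-C6 forms and O2-C8 breaks, C7-C6 drops to a single bond, N1-C4 drops from a triple to a double bond, C8-C7 rises to a double bond, and C4-O2 rises to a double bond. So the varied group stands directly on an atom that gains a bond.

The forecaster reasoned that the cyanate end should leave almost as an anion. It pictured partial positive charge on the allyl carbons, with a good share on C6. The forecaster argued that the isopropoxy group would feed lone-pair density into C6 and that the formyl group would pull density away. The forecaster expected the isopropoxy member to have the lower barrier. It also expected a real gap between the two, since a donor and an acceptor at one carbon would act in opposite directions on one charge.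

The setting, unless another is named: electronic energy, ωB97M-V/def2-TZVP//B3LYP-D3(BJ)/def2-SVP, the gas phase, with a barrier measured from the reactant at its lowest located minimum. On the order of the two barriers: the blind forecast that the isopropoxy member would have the lower barrier holds: the barrier in electronic energy above the reactant at its lowest located minimum at ωB97M-V/def2-TZVP//B3LYP-D3(BJ)/def2-SVP in the gas phase for the isopropoxy member, 13.1 kcal/mol, is lower than that for the formyl member, 21.0 kcal/mol. The blind forecast of 5.0 kcal/mol for the gap by which the isopropoxy member would lie below the other, both barriers taken in electronic energy above the reactant at its lowest located minimum at ωB97M-V/def2-TZVP//B3LYP-D3(BJ)/def2-SVP in the gas phase, came out 2.9 kcal/mol too small. In the calculation, the barrier in electronic energy above the reactant at its lowest located minimum at ωB97M-V/def2-TZVP//B3LYP-D3(BJ)/def2-SVP in the gas phase of the formyl member lies 7.9 kcal/mol above that of the isopropoxy member. The same two members also come with a second pair of barriers, and the barrier in electronic energy above the reactant at its lowest located minimum at B3LYP-D3(BJ)/def2-SVP in the gas phase for the formyl member, 16.4 kcal/mol, is higher than that for the isopropoxy member, 9.3 kcal/mol.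

On to the two transition states. The bond orders are of Wiberg's kind, in the IAO basis and the charges are IAO charges, at B3LYP-D3(BJ)/def2-SVP. In each, the reacting atoms form a ring of six atoms. In the formyl member the transition state is s-cis, with the oxygen of the carbonyl group on C6 on the same side of its bond to C6 as the double bond C7-C6.

The varied group sits on C6. The bond to ask about next is N1-C6, with its partner O2-C8 beside it. Taking the formyl member, at the transition state of the formyl member, O2-C8 is further along than N1-C6. Same question for the isopropoxy member: at the transition state of the isopropoxy member, O2-C8 is further along than N1-C6. As for where each sits along the path, the transition state is early in both members. How evenly do the two bonds change? The synchronicity at the transition state of the isopropoxy member, 0.26, is smaller than that at the transition state of the formyl member, 0.44. The two members are about the same in the mean share of their change in bond order that the two forming and breaking bonds have made and the charge on C8, all at the transition state. At the end of the path stands the product, and the reaction energy in electronic energy between the reactant and the product, each at its lowest located minimum at ωB97M-V/def2-TZVP//B3LYP-D3(BJ)/def2-SVP in the gas phase for the isopropoxy member, -23.0 kcal/mol, is higher than that for the formyl member, -26.3 kcal/mol.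

Now the charges on the reacting atoms, beginning at the carbon that bears the group. The charge on C6 at the transition state of the isopropoxy member, 0.19 e, is more positive than that at the transition state of the formyl member, -0.07 e. At O2, the charge on O2 at the transition state of the formyl member, -0.35 e, is more positive than that at the transition state of the isopropoxy member, -0.41 e. N1 is the atom that reaches C6, and the charge on N1 at the transition state of the isopropoxy member, -0.46 e, is more negative than that at the transition state of the formyl member, -0.39 e. Does the charge on N1 at the transition state go along with the barrier?

In this pair the lower barrier in electronic energy above the reactant at its lowest located minimum at ωB97M-V/def2-TZVP//B3LYP-D3(BJ)/def2-SVP in the gas phase goes with the more negative charge on N1 at the transition state.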